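Let us put the drawing on the board and read it slowly: `O=C1CC[N+:4](=[CH2:2])[N-:1]1.NC(=O)[CH:7]=[CH2:6]>>NC(=O)[C@H:7]1[CH2:2][N:4]2CCC(=O)[N:1]2[CH2:6]1`. The azomethine imine `[CH2:2]=[N+:4]1CCC(=O)[N-:1]1` is a five-membered ring that holds a carbonyl group. N1 carries the negative formal charge and stands right next to the carbon of that carbonyl group. N4 carries the positive formal charge, and a double bond joins it to C2, a methylene carbon that stands outside the ring. N1 and N4 are bonded to each other. The alkene `[CH2:6]=[CH:7]C(N)=O` has the carbamoyl group on C7, and C6 is its plain methylene end.

The step drawn here, read from left to right, is a 1,3-dipolar cycloaddition of an azomethine imine to an alkene.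

Now we compare the two sides. Two bonds form: the new bonds are C2-C7 and N1-C6. C2-N4 drops to a single bond, and C7-C6 drops to a single bond. In the product `NC(=O)[C@H:7]1[CH2:2][N:4]2CCC(=O)[N:1]2[CH2:6]1`, C7 is bonded to C2 and to C6, C6 is bonded to N1, and N1 and N4 are still bonded, so a new ring closes through C7, C2, N4, N1 and C6. The formal charges of the drawing are gone on that side, with N1 and N4 both neutral. The carbonyl group next to N1 and the carbamoyl group on C7 come through as drawn. The path we follow is the exo one.

Energies come in next, so we fix our terms. Here the level is B3LYP-D3(BJ)/def2-SVP in the gas phase, energies are told in electronic energy and a barrier is measured from the complex of the two partners, save where something else is named. Bond orders are Wiberg bond orders in the IAO basis.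

We look at the two pairs that must join, C2 with C7 and N1 with C6. 1% of the way along the stretch of the path in which the bonds change, the electronic energy at B3LYP-D3(BJ)/def2-SVP in the gas phase lies 5.8 kcal/mol above the complex of the two partners; C2-C7 measures 2.87 Å (bond order 0.05), N1-C6 measures 2.64 Å (0.06).

Where does the transition state lie? The transition state is reached at 50% of the stretch of the path in which the bonds change.

How high does that saddle point stand? The calculation gives a barrier of 14.5 kcal/mol in electronic energy above the complex of the two partners at B3LYP-D3(BJ)/def2-SVP in the gas phase. Right beside it stands a barrier of 15.7 kcal/mol in electronic energy above the complex of the two partners at ωB97M-V/def2-TZVP//B3LYP-D3(BJ)/def2-SVP in the gas phase.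

How far have the two forming bonds changed at that saddle point? At the transition state the two forming bonds stand, on average, at 37% of their change in bond order; under 40% counts as early and over 60% as late, so it is early; the per cent of the stretch measures something else, the place on the way. Along the path the bonds change in one stage.

Back to the same two pairs, C2 with C7 and N1 with C6. 75% of the way along the stretch of the path in which the bonds change, the electronic energy at B3LYP-D3(BJ)/def2-SVP in the gas phase lies 3.4 kcal/mol above the complex of the two partners; C2-C7 measures 1.85 Å (bond order 0.76), N1-C6 measures 1.86 Å (0.70).

From the point at 75% of that stretch the energy has 30.7 kcal/mol yet to fall to the minimum at the product end of the path. The calculation gives a reaction energy that comes to -27.3 kcal/mol in electronic energy between the minima at the two ends of the path at B3LYP-D3(BJ)/def2-SVP in the gas phase.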